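Read `O=[C:5]=[CH2:4].CS[CH:9]=[C:1]=O>>CS[C@H:9]1[C:5](=O)[CH2:4][C:1]1=O` by its labels: C4-C1 forms, C5-C9 forms, C4-C5 drops to a single bond and C9-C1 drops to a single bond. No bond breaks outright. Two new bonds join the two molecules, and each molecule gives up the double-bond character of one carbon-carbon bond.

What does each molecule bring to this? The parent ketene `[CH2:4]=[C:5]=O` has a chain of three atoms: the methylene end C4, the middle carbon C5, and the oxygen on C5. The second ketene `CS[CH:9]=[C:1]=O` has the same chain with one hydrogen of the methylene end replaced by a methylthio group: C9 carries that sulfur and one hydrogen, C1 is the middle carbon, and the oxygen stands on C1.

Which atom meets which? The labels pair each terminal carbon with the carbonyl carbon of the other molecule: C4 with C1, and C9 with C5. Neither oxygen atom takes part in a new bond. The carbon-oxygen bonds at C1 and C5 are drawn double on both sides of the arrow.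

What stands at the end? The product `CS[CH:9]1[C:5](=O)[CH2:4][C:1]1=O` is a four-membered ring of carbon atoms, running C9, C5, C4, C1 and back to C9. Of its four ring bonds, two are new and two were double in the ketenes. C1 and C5 are ketone carbons, each bonded to both C4 and C9. C4 is a methylene group, and C9 keeps its hydrogen and its methylthio group.

How high is the barrier to this union of two ketenes?

No structure was relaxed in a solvent: each number there rests on single points at the gas-phase geometries and is set against the gas phase; energies are electronic, at B3LYP-D3(BJ)/def2-SVP, the barrier counted from the complex of the two partners; 0.5 kcal/mol or less counts as about the same. The calculation finds a barrier of 17.2 kcal/mol in the gas phase for this step. In the conductor-like model acetonitrile lowers the barrier by 7.2 kcal/mol and toluene lowers it by 3.7 kcal/mol. In SMD acetonitrile lowers the barrier by 8.1 kcal/mol and toluene lowers it by 3.9 kcal/mol. Between the conductor-like model and SMD the barrier differs most for acetonitrile: by 0.9 kcal/mol, SMD's being the lower.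

One question remains, on the four labelled carbon atoms. Charges are IAO charges. The labelled atoms are C4 and C5 of the parent ketene and C9 and C1 of the second ketene: at them C4-C1 forms, C5-C9 forms, C4-C5 drops to a single bond and C9-C1 drops to a single bond. Signs aside, the labelled atoms bear 0.23 e less charge at the transition state than at the reactant end of the path. Of every 100 steps computed alike whose labelled atoms bear over 0.10 e less charge, signs aside, at the transition state, acetonitrile in the conductor-like model lowers the barrier in 31, leaves it about the same in 36 and raises it in 33: this step is one of the 31 with the lower barrier; in SMD acetonitrile lowers this step's barrier.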